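Student: For `CS[C@@H:7]1[CH:2]=[CH:6][CH2:3]1>>CS/[CH:7]=[CH:2]/[CH:6]=[CH2:3]`, how far along its path does the saddle point lie, and where does that stand among steps of the same kind?

Tutor: Start with the bonds, and take them one at a time. C7-C3 breaks, and this opens the ring. C7-C2 rises to a double bond. C6-C3 rises to a double bond. C2-C6 drops to a single bond. That makes one bond broken and three bonds changing order, and no pair of atoms that stands apart in the reactant gets a new bond.

Now look at the two molecules. The reactant, `CS[C@@H:7]1[CH:2]=[CH:6][CH2:3]1`, is a ring of four carbon atoms with one double bond in the ring. The product, `CS/[CH:7]=[CH:2]/[CH:6]=[CH2:3]`, is an open chain with two double bonds and a sulfur atom at one end.

The step drawn here, read from left to right, is an electrocyclic ring opening of a cyclobutene.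

Let us go round the reacting atoms one by one, as drawn. C7 is the ring carbon that carries the methylthio group, and it also holds one hydrogen and is bonded to C2 and C3. It is the stereocentre of the reactant. C3 stands at the other end of the breaking bond, and it is a methylene carbon with two hydrogens and no other group. C2 and C6 are the two carbons of the ring double bond, and each of them carries one hydrogen. Of the four reacting carbons, then, C7 alone carries a group other than hydrogen, and the sulfur is attached directly to one end of the breaking bond.

Read the product from its sulfur end and you meet C7, C2, C6 and C3 in a row. C7 is now a carbon of a double bond, so the stereocentre is gone, and the double bond between C7 and C2 is drawn trans, with the sulfur and C6 on opposite sides. C3 has become the methylene end of the chain. The sulfur keeps both of its carbon neighbours, the methyl group and C7.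

Counted from the minimum at the reactant end of the path, the energies are electronic, at B3LYP-D3(BJ)/def2-SVP in the gas phase; how far a bond has come is measured by the share made of its change in Wiberg bond order from end to end of the path. The step has a barrier of 27.1 kcal/mol and a reaction energy of -12.3 kcal/mol. At the saddle point C7-C3 measures 2.13 Å (bond order 0.57). There the breaking bond has come 46% of its way; in its class, 210 steps computed alike, the median is 45% and eight of ten lie between 41% and 49%: this step lies inside that span. Halved at the median of their reaction energies, -9.5 kcal/mol, these steps show a median of 46% at the saddle points of the more downhill half and of 43% in the other half: 3 points apart, the more downhill half the further along, but step by step no tie bears it out (a correlation of +0.08 between reaction energy and progress): in this class the two halves do not part clearly; this step is of the more downhill half. Beside two other classes computed alike, from the most downhill on, each with its median reaction energy and the median of how far the bonds have come at its saddle points: a retro-Diels-Alder loss of dinitrogen from the bicyclic adduct of an azine and an alkene, 196 steps: -35.2 kcal/mol, 39%; a propargyl Claisen-type [3,3]-sigmatropic rearrangement to an allene, 120 steps: -24.9 kcal/mol, 38%; this step's class, 210 steps: -9.5 kcal/mol, 45%. On a next step of this step's class allow for 4 points to either side of the class's median: eight of ten or more of its steps lie within that.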